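Look at the two starting materials side by side, `[CH3:9][CH2:6][N:5]1C[CH2:7]1` and `C[CH:6]([CH3:9])[N:5]1C[CH2:7]1`. The single change is the group on C6: a hydrogen in one, a methyl group in the other. Where does C6 sit? It is one of the reacting atoms, the carbon that is bonded to the ring nitrogen N5 and to C9.

Now read the reaction of the hydrogen member, `C1[N:5]([CH2:6][CH3:9])[CH2:7]1>>[CH2:9]=[CH2:6].[H][H].C1[N:5]=[CH:7]1`. C6-N5 breaks, C9-H9 breaks, C7-H7 breaks, and H9-H7 forms. The reacting atoms make a ring of six atoms at the transition state. Three fragments leave: an alkene, dihydrogen and a three-membered ring holding a carbon-nitrogen double bond. The methyl member, `C[CH:6]([N:5]1C[CH2:7]1)[CH3:9]>>C[CH:6]=[CH2:9].[H][H].C1[N:5]=[CH:7]1`, changes the same bonds.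

What does a methyl group on an atom that gives up a bond do to the climb? You need a convention for energies before you can ask that: unless something else is named, an energy here is an electronic energy at ωB97M-V/def2-TZVP on geometries from B3LYP-D3(BJ)/def2-SVP in the gas phase, and a barrier is counted from the minimum at the reactant end of the path. For the pair, the calculation gives that the barrier in electronic energy above the minimum at the reactant end of the path at ωB97M-V/def2-TZVP//B3LYP-D3(BJ)/def2-SVP in the gas phase of the methyl member and that of the hydrogen member lie 0.2 kcal/mol apart, which counts as about the same.

Next, the two transition states. A word on terms: by bond order is meant the Wiberg bond order in the IAO basis, by charge the IAO charge, at B3LYP-D3(BJ)/def2-SVP. The methyl group stands on C6. You ask about C6-N5 and the other breaking bonds at once. In the calculation, C9-H9, C6-N5 and C7-H7 are about equally far along at the transition state of the hydrogen member, and C9-H9, C6-N5 and C7-H7 are about equally far along at the transition state of the methyl member. Where along the path does the saddle point lie? The calculation finds that the transition state is late in both members.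

What of the charge on the substituted carbon itself? Here the calculation gives a difference: the charge on C6 at the transition state of the methyl member, -0.04 e, is more positive than that at the transition state of the hydrogen member, -0.21 e. And the remaining reacting atoms? By the calculation, the two members are about the same in the mean share of their change in bond order that the four forming and breaking bonds have made, the charge on H9, the charge on C9, the charge on N5, the charge on C7, the charge on H7 and the synchronicity, all at the transition state.

Where does the step end? The calculation gives that the reaction energy in electronic energy between the minima at the two ends of the path at ωB97M-V/def2-TZVP//B3LYP-D3(BJ)/def2-SVP in the gas phase for the hydrogen member, 62.1 kcal/mol, and that for the methyl member, 61.4 kcal/mol, are about the same.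

One more look, at the geometry's own level. For the one reactant the calculation gives a barrier of 87.7 kcal/mol in electronic energy above the minimum at the reactant end of the path at B3LYP-D3(BJ)/def2-SVP in the gas phase for the hydrogen member. For the other it gives a barrier of 86.3 kcal/mol in electronic energy above the minimum at the reactant end of the path at B3LYP-D3(BJ)/def2-SVP in the gas phase for the methyl member.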